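`CC(=O)OC[C:8]1=[CH:7][CH:6]=[CH:2][C:5](C)(C)[S:1]1`

Which bonds have to be made and which have to be broken? You start with S1-C5 in the reaction as drawn: `CC(=O)OC[C:8]1=[CH:7][CH:6]=[CH:2][C:5](C)(C)[S:1]1>>CC(=O)OC[C:8](/[CH:7]=[CH:6]\[CH:2]=[C:5](C)C)=[S:1]`. As drawn, from left to right, this step is a six-electron ring opening of a 2H-thiopyran, in which the bond from sulfur to the saturated ring carbon breaks, to an open-chain thiocarbonyl compound with a cis middle double bond. On the left you have a six-membered ring of one sulfur and five carbons, with two double bonds in it. On the right you have an open chain with three double bonds along it, running from the sulfur to the far carbon. What is gone on the product side? S1-C5 is lost, and S1 is left bound to C8 alone. Is any pair of atoms newly joined? No: every bond on the right links two atoms that are already neighbours on the left. Now look at the double bonds. In the ring they are C7-C8 and C2-C6, and each of these drops to a single bond. S1-C8 rises to a double bond, and this is the thiocarbonyl group of the product. C5-C2 rises to a double bond at the end of the chain. C6-C7 rises to a double bond as well, and this is the cis one in the middle. What sits at the reacting atoms? C5 carries two methyl groups. C8 carries the ester side chain, a methylene joined through oxygen to an acetyl group. C2, C6 and C7 each carry one hydrogen. Geometries, harmonic frequencies and energies are all computed at B3LYP-D3(BJ)/def2-SVP in the gas phase; in this class one molecule becomes another; both reaction energies are differences between the reactant and the product, each at its lowest located minimum, product side less reactant side. In electronic energy the reaction energy is 13.2 kcal/mol, with zero-point energy 12.3 kcal/mol: this step's correction comes to -0.9 kcal/mol. The correction is a change in zero-point energy, the energy that every vibration keeps even at absolute zero: as many molecules leave as entered, and what changes is how stiff the vibrations are. Whatever the class, over 14,077 computed steps in which one molecule becomes another, the largest with 26 non-hydrogen atoms, the correction has a median of 0.0 kcal/mol, and four in five lie between -0.9 kcal/mol and +1.8 kcal/mol; for a step whose class is not counted, that gives: the electronic reaction energy as it stands, margin 1.8 kcal/mol. The 290 steps counted for this class have their median correction at -1.0 kcal/mol, and four in five of the corrections lie between -1.2 kcal/mol and -0.8 kcal/mol; this step's own correction lies inside that range. The reaction energy with zero-point energy of a further step of this class is estimated by its electronic reaction energy less 1.0 kcal/mol, the margin being 0.2 kcal/mol, that range's farthest reach from its median; such a margin covers the correction alone and says nothing of how accurate either reaction energy is. On this step the coarser rule adds nothing: 13.2 kcal/mol against 12.3 kcal/mol computed, 0.9 kcal/mol apart, inside the coarser rule's margin of 1.8 kcal/mol. By the class's rule the estimate is 13.2 kcal/mol less 1.0 kcal/mol, or 12.2 kcal/mol: a gap of 0.1 kcal/mol to the computed 12.3 kcal/mol, inside that rule's margin of 0.2 kcal/mol; on this step the class's rule is the closer of the two. With the geometries unchanged, a better level, ωB97M-V/def2-TZVP, gives this step an electronic reaction energy of +20.2 kcal/mol.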